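A: Start from the drawing, `CN(C)/[CH:4]=[CH:6]/[O:8][CH2:9]/[CH:5]=[CH:3]\C`. C4 carries the dimethylamino group and is double-bonded to C6, and C6 is bonded to the ether oxygen O8. On the other side of O8 comes the methylene C9, then the double bond between C5 and C3, and C3 carries a methyl group.

B: And the product?

A: `CN(C)[C@H:4]([C@H:3](C)[CH:5]=[CH2:9])[CH:6]=[O:8]`. C4 still holds the dimethylamino group and is now joined to C3. C6 and O8 make up an aldehyde, and C9 is a terminal methylene carbon of a vinyl group.

B: Then the bookkeeping is this. C4-C3 forms. O8-C9 breaks. C6-O8 rises to a double bond, and so does C9-C5. C4-C6 drops to a single bond, and so does C5-C3.

A: Yes. The reacting atoms make a ring of six atoms at the transition state, and the calculation has it as a chair.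

B: Three things are open for me. Do the ether bond and the new carbon-carbon bond change together or one after the other? Where on the path does the transition state lie? How high is the barrier?

A: We need conventions to go on. For the bonds, the bond orders are of Wiberg's kind, in the IAO basis and the charges are IAO charges. For the energies, the level is B3LYP-D3(BJ)/def2-SVP in the gas phase and the energies are given in electronic energy, unless something else is named; a barrier is counted from the minimum at the reactant end of the path.

B: Begin at the reactant end of the stretch. What separates the two carbon ends there, and what is left of the ether bond?

A: In the calculation, at 3% of the stretch of the path in which the bonds change the electronic energy at B3LYP-D3(BJ)/def2-SVP in the gas phase is 9.7 kcal/mol above the minimum at the reactant end of the path, with C4-C3 at 2.72 Å (bond order 0.04), O8-C9 at 1.56 Å (0.83).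

B: Next I look at the top of the path, with the same two bonds in view.

A: As for its place, the transition state comes at 37% of the stretch of the path in which the bonds change. For that geometry the result is that at 37% of the stretch of the path in which the bonds change the electronic energy at B3LYP-D3(BJ)/def2-SVP in the gas phase is 21.9 kcal/mol above the minimum at the reactant end of the path, with C4-C3 at 2.47 Å (bond order 0.24), O8-C9 at 2.07 Å (0.34).

B: Which of the two bonds has come further there?

A: O8-C9 is further along than C4-C3 at the transition state.

B: Is that true of the path as a whole? Where does each bond reach its midpoint?

A: For the ether bond, O8-C9 is half changed at 28% of the stretch of the path in which the bonds change. For the carbon-carbon bond, C4-C3 is half changed at 61% of that stretch. As for the sequence, along the path O8-C9 changes before C4-C3.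

B: Does that leave an intermediate between the two events?

A: The path runs in one stage.

B: Now the height.

A: The path's own top corresponds to a barrier in electronic energy above the minimum at the reactant end of the path at B3LYP-D3(BJ)/def2-SVP in the gas phase that comes to 21.9 kcal/mol. On the same geometries, the second method yields a barrier in electronic energy above the minimum at the reactant end of the path at ωB97M-V/def2-TZVP//B3LYP-D3(BJ)/def2-SVP in the gas phase that comes to 30.1 kcal/mol.

B: Then the product end of the stretch. How do the two bonds stand there, and where is the energy?

A: The computed path ends this way: at 100% of the stretch of the path in which the bonds change the electronic energy at B3LYP-D3(BJ)/def2-SVP in the gas phase is 1.0 kcal/mol above the minimum at the reactant end of the path, with C4-C3 at 1.65 Å (bond order 0.87), O8-C9 at 2.65 Å (0.02).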